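`C[C:3](C)=[N:1][CH:8](C)[C:2](N)=O`

C2-N1 has to form and C8-C2 has to break in `C[C:3](C)=[N:1][CH:8](C)[C:2](N)=O>>C[C:3](C)=[N+:1]([C:2](N)=O)[CH-:8]C`. The bonds that change in this step: a carbon-nitrogen bond forms and a carbon-carbon bond breaks; the members of its class, steps that start from one molecule, drawn from two public data sets and recomputed here, share this pattern. The class takes in which changing bonds share an atom and leaves out all else in a structure; in size the members go up to 10 non-hydrogen atoms.

The starting molecule, `C[C:3](C)=[N:1][CH:8](C)[C:2](N)=O`, is an open chain of nine non-hydrogen atoms with no formal charges. One end of it is a primary amide group, whose carbonyl carbon C2 bears the oxygen and the amino group and is bonded to C8. C8 is a chain carbon with one hydrogen and one methyl group, and it is also bonded to the imine nitrogen N1, which makes it a stereocentre as drawn. N1 is double-bonded to C3, and C3 carries two methyl groups. C8 and N1 are direct neighbours, so the amide carbon C2 stands one atom away from N1. In this step the new bond C2-N1 joins the amide carbon to the imine nitrogen, and C8-C2 breaks, which detaches the amide group from C8. At the saddle point C2, C8 and N1 form a three-membered ring, and C3 lies outside it. The product, `C[CH-:8][N+:1]([C:2](N)=O)=[C:3](C)C`, is an isomer of the starting molecule. Its nitrogen N1 now bears the amide carbon C2 and a formal positive charge, and C8 now bears a formal negative charge beside its hydrogen and methyl group.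

The two barriers told here count from the minimum at the reactant end of the path; in this class one molecule passes through the saddle point; all at B3LYP-D3(BJ)/def2-SVP in the gas phase, the geometries and harmonic frequencies too. At absolute zero the vibrations still hold energy, the zero-point energy; its change up to the saddle point corrects the electronic barrier. This step's barrier: 63.4 kcal/mol in electronic energy, 61.3 kcal/mol with zero-point energy; the correction is -2.1 kcal/mol. -2.1 kcal/mol is the median correction over 250 of the class's steps, and -3.1 kcal/mol to -1.7 kcal/mol holds four in five of them; the step told here lies inside that range. Taking 2.1 kcal/mol off the electronic barrier of each of these steps gave the one with zero-point energy to within 1.0 kcal/mol in at least four cases in five: the margin to keep. On this step the rule predicts 61.3 kcal/mol, the calculation finds 61.3 kcal/mol, 0.0 kcal/mol away, inside the margin.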